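Which bonds have to be made and broken in `[CH:2]#[N+:9][CH2-:1].COC(=O)CC[C:5]#[CH:8]>>COC(=O)CC[C:5]1=[CH:8][CH:2]=[N:9][CH2:1]1`?

The step drawn here, read from left to right, is a 1,3-dipolar cycloaddition of a nitrile ylide to an alkyne.

C2-C8 and C1-C5 have to form, and no bond is drawn as breaking: the two carbon ends of the ylide each take one carbon of the alkyne, C2 pairing with C8 and the methylene end C1 pairing with C5. In the ylide, C2 carries one hydrogen and is joined by a triple bond to N9, which bears the formal positive charge. N9 is singly bonded to C1, which carries two hydrogens and the formal negative charge. The other molecule is a terminal alkyne and also a methyl ester: C8 carries one hydrogen, and C5 carries a two-carbon chain that ends in the ester group. What is new in the product is a five-membered ring that holds the nitrogen. In that ring C8-C5 is drawn as a double bond, the triple bond at N9 is drawn as a double bond to C2, and neither formal charge remains. C5 now bears both the chain and the ring methylene C1, and C8 keeps its hydrogen beside its new neighbour C2.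

In this class two molecules meet at the saddle point; level, geometries and harmonic frequencies: B3LYP-D3(BJ)/def2-SVP; ideal gases, 298.15 K, 1 atm each; barriers count from the separated molecules. The Gibbs free energy of activation is the electronic barrier plus the changes in zero-point energy and thermal enthalpy, plus the entropy term, which is minus the temperature times the change in entropy. In free energy the barrier of this step reads 20.0 kcal/mol, in electronic energy 7.6 kcal/mol: they differ by the correction, +12.4 kcal/mol. +11.6 kcal/mol is the entropy term by itself: where two molecules moved and turned freely, one unit does so at the saddle point, and the rest has become vibration. 167 steps counted for the class: a median correction of +12.6 kcal/mol, four in five between +11.6 kcal/mol and +13.7 kcal/mol; this step's correction lies inside that range. On a further step of the class add 12.6 kcal/mol to the electronic barrier and keep a margin of 1.1 kcal/mol: that held in at least four of five counted steps. The rule's answer for this step is 20.2 kcal/mol, the calculated barrier 20.0 kcal/mol; they part by 0.2 kcal/mol: inside the margin.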